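On the board we have `Brc1ccc([C:3]([CH:8]=[C:6]=[O:4])=[O:9])cc1.C[C:7]#[CH:10]>>C[c:7]1[o:9][c:3](-c2ccc(Br)cc2)[cH:8][c:6](=[O:4])[cH:10]1`, and we begin with what sits on the reacting atoms. In the ketene partner, C3 carries the para-bromophenyl group, the carbonyl oxygen O9 and C8. C8 holds one hydrogen and links on to C6, the central carbon of the ketene, which is doubly bonded to O4. In the alkyne, C7 carries the methyl group and C10 carries one hydrogen. Two bonds form, O9-C7 and C6-C10. We count around the ring of the product and find six atoms: O9, C3, C8, C6, C10 and C7.

The step drawn here, read from left to right, is a [4+2] cycloaddition of an alpha-oxoketene with an alkyne to a 4H-pyran-4-one.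

Before any numbers, let us follow the forecaster through the structures. The forecaster reasoned that C6 was strongly electrophilic between the ketene oxygen and a conjugated acyl group. The forecaster judged the alkyne a weak nucleophile. It reasoned that an unactivated alkyne and an asynchronous, zwitterionic transition state would give a barrier above those of activated partners. The forecaster expected the step to run downhill, since a triple bond and the cumulated ketene system would turn into two sigma bonds and an aromatic pyranone ring.

Now we need a common footing for the heights: energies are given in electronic energy at ωB97M-V/def2-TZVP//B3LYP-D3(BJ)/def2-SVP in the gas phase, unless something else is named, and a barrier is counted from the separated molecules. The calculation gives a barrier of 19.6 kcal/mol in electronic energy above the separated molecules at ωB97M-V/def2-TZVP//B3LYP-D3(BJ)/def2-SVP in the gas phase. On this climb, the blind forecast of 25.0 kcal/mol for the barrier in electronic energy above the separated molecules at ωB97M-V/def2-TZVP//B3LYP-D3(BJ)/def2-SVP in the gas phase came out 5.4 kcal/mol too high.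

We can now walk through the kinds of energy, one at a time. With zero-point energy in place we write a barrier of 20.6 kcal/mol in electronic energy with zero-point energy above the separated molecules at ωB97M-V/def2-TZVP//B3LYP-D3(BJ)/def2-SVP in the gas phase. The next entry on the board is a barrier of 20.0 kcal/mol in enthalpy above the separated molecules at ωB97M-V/def2-TZVP//B3LYP-D3(BJ)/def2-SVP in the gas phase. Free energy then brings us to a barrier of 32.1 kcal/mol in free energy (harmonic, 1 atm) above the separated molecules at ωB97M-V/def2-TZVP//B3LYP-D3(BJ)/def2-SVP in the gas phase.

The treatment of low modes after Grimme gives each vibration an entropy between that of a harmonic oscillator and that of a free rotor, closer to the rotor the softer the vibration, while zero-point energy and enthalpy stay harmonic. With that treatment we have a barrier of 32.5 kcal/mol in free energy (low modes after Grimme, 1 atm) above the separated molecules at ωB97M-V/def2-TZVP//B3LYP-D3(BJ)/def2-SVP in the gas phase.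

Next we change the standard state. The harmonic treatment now gives a barrier of 30.2 kcal/mol in free energy (harmonic, 1 M) above the separated molecules at ωB97M-V/def2-TZVP//B3LYP-D3(BJ)/def2-SVP in the gas phase. The low-mode treatment gives a barrier of 30.7 kcal/mol in free energy (low modes after Grimme, 1 M) above the separated molecules at ωB97M-V/def2-TZVP//B3LYP-D3(BJ)/def2-SVP in the gas phase.

Last, we ask where the step leads. We land on a reaction energy of -53.4 kcal/mol in electronic energy between the minima at the two ends of the path at ωB97M-V/def2-TZVP//B3LYP-D3(BJ)/def2-SVP in the gas phase. We also note a reaction energy of -58.0 kcal/mol in electronic energy between the minima at the two ends of the path at B3LYP-D3(BJ)/def2-SVP in the gas phase. We then take a reaction energy of -57.3 kcal/mol in electronic energy between the separate, relaxed molecules of the two sides at ωB97M-V/def2-TZVP//B3LYP-D3(BJ)/def2-SVP in the gas phase. The blind forecast of -55.0 kcal/mol for the reaction energy in electronic energy between the separate, relaxed molecules of the two sides at ωB97M-V/def2-TZVP//B3LYP-D3(BJ)/def2-SVP in the gas phase came out 2.3 kcal/mol too high.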